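`c1ccc([C:7]#[N+:5][N-:3][C:1](c2ccoc2)=[O:4])cc1`

The bonds that have to be made and broken among C7, N5, N3, C1 and O4 can be read from the labelled reaction: `c1ccc([C:7]#[N+:5][N-:3][C:1](c2ccoc2)=[O:4])cc1>>c1ccc(-[c:7]2[o:4][c:1](-c3ccoc3)[n:3][n:5]2)cc1`. As drawn, from left to right, this step is a ring closure of an N-acyl nitrile imine to a 1,3,4-oxadiazole.

One bond has to be made, C7-O4, and none has to be broken outright; the three other bonds on the list change their order. The reactant is one neutral molecule built on an open chain of five atoms, running C7, N5, N3, C1, O4. A phenyl ring stands on C7 at one end of this chain, and O4 is the other end. C1 carries a furan ring, attached through the ring carbon next but one to the furan oxygen. As drawn, C7 is triply bonded to N5, which bears a formal positive charge. N3 bears the formal negative charge, and it has a single bond to N5 and a single bond to C1. C1 is doubly bonded to O4, giving a carbonyl group.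

C7 and O4 are the two ends of the chain, so joining them closes a ring. C7-O4 forms, C1-O4 drops to a single bond, N3-C1 rises to a double bond, and C7-N5 goes from a triple bond to a double bond. No hydrogen atom moves, and the nitrogen atoms remain joined to each other. The product `c1ccc(-[c:7]2[n:5][n:3][c:1](-c3ccoc3)[o:4]2)cc1` has a new five-membered ring of two carbons, two nitrogens and one oxygen. In it, C7 bears the phenyl ring, C1 bears the furan ring, and neither nitrogen carries a formal charge.

Both barriers count from the reactant at its lowest located minimum, at B3LYP-D3(BJ)/def2-SVP in the gas phase, with geometries and harmonic frequencies of that level; in this class one molecule passes through the saddle point. Vibrations keep half a quantum each even at absolute zero: the zero-point energy; its change on the way to the saddle point goes into the barrier. This reaction's barrier: 6.5 kcal/mol in electronic energy, 6.1 kcal/mol with zero-point energy; the correction is -0.4 kcal/mol. 97 reactions of the class are counted: their median correction is -0.4 kcal/mol, and four of five run from -0.5 kcal/mol to -0.3 kcal/mol. What to try on a further reaction of the class: take off 0.4 kcal/mol, allow a margin of 0.1 kcal/mol; at least four cases in five stayed inside that. 6.5 kcal/mol less 0.4 kcal/mol leaves 6.1 kcal/mol; computed: 6.1 kcal/mol; the gap, 0.0 kcal/mol, lies inside the margin.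

How often such an estimate holds was counted on some computed cases of the class; for further cases it may hold less often.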